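Problem. For the step `[H]/N=[C:2](\C)[O:7][CH2:9][OH:4]>>[O:7]=[CH2:9].[H]/N=[C:2](\C)[OH:4]`, how high is the barrier, and where does the saddle point stand between the reactant and the two products? For the convention, energies are given in electronic energy at B3LYP-D3/TZVP in the gas phase, unless something else is named, and a barrier is counted from the reactant as the data set optimised it on its own. The energies are the RGD1 data set's own, at B3LYP-D3/TZVP; the set assigned the saddle point to this reaction with a trained classifier and reports no path followed from it at a DFT level; bond orders and charges are ours, at B3LYP-D3(BJ)/def2-SVP on the data set's geometries.

Solution. The structures are read before any number. In the reactant, C2 carries an imine nitrogen, a methyl group and the oxygen O7. O7 is bonded to the methylene carbon C9, and C9 carries the hydroxyl oxygen O4. In the products, O7 and C9 make up a carbonyl compound of their own, while O4 with its hydrogen sits on C2. So C2-O4 forms, C2-O7 breaks and C9-O4 breaks, and C9-O7 rises to a double bond. No hydrogen changes its partner. The four reacting atoms C2, O7, C9 and O4 form a ring of four atoms at the transition state.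

How high is the barrier? The forecaster reasoned that a four-centre exchange of two single bonds should be costly. It thought that the cost would be softened because O4 could approach C2 as a nucleophile. It reasoned further that O7 could push a lone pair toward C9 and so help to expel O4. The calculation gives a barrier of 67.5 kcal/mol in electronic energy at B3LYP-D3/TZVP in the gas phase (above the reactant as the data set optimised it on its own). On that height, the blind forecast of 44.0 kcal/mol for the barrier in electronic energy at B3LYP-D3/TZVP in the gas phase (above the reactant as the data set optimised it on its own) came out 23.5 kcal/mol too low.

What does the other side of the step look like? Between the two sides the calculation gives a reaction energy of 15.7 kcal/mol in electronic energy at B3LYP-D3/TZVP in the gas phase (between the molecules of the two sides, each as the data set optimised it on its own). For the back reaction it gives a 51.8 kcal/mol reverse barrier in electronic energy at B3LYP-D3/TZVP in the gas phase (above the separate products, each as the data set optimised it on its own).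

How stretched are the two breaking bonds at the saddle point? The forecaster expected both to be clearly stretched. It expected C2-O7 to be the longer of the two, since it pictured O7 as being released toward a carbonyl group. It pictured O4 as still partly held by both carbons. The calculated geometry has C2-O4 at 1.73 Å and C2-O7 at 1.89 Å and C9-O4 at 1.58 Å at the transition state. For the bond between the imidate carbon and O7, the forecast of 1.95 Å for C2-O7 came out 0.06 Å too long, which counts as a hit. For the bond between the methylene carbon and O4, the forecast of 1.90 Å for C9-O4 came out 0.32 Å too long.

How far has each bond come? For what follows, bond orders are Wiberg bond orders in the IAO basis and charges are IAO charges, at B3LYP-D3(BJ)/def2-SVP on the data set's geometries. On the two breaking bonds: C2-O7 has made 65% of its change in bond order at the transition state, and C9-O4 has made 31% of its change in bond order. Comparing these two, at the transition state, C2-O7 is further along than C9-O4. For the forming bond, C2-O4 has made 49% of its change in bond order at the transition state. The bond that becomes the carbonyl group appears as C9-O7 with a bond order of 1.23. Over the ring, on average the three forming and breaking bonds stand at 48% of their change in bond order, and the calculation gives a synchronicity of 0.82 at the transition state. On the position asked for in the problem, the saddle point is central.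

In short: a barrier of 67.5 kcal/mol in electronic energy at B3LYP-D3/TZVP in the gas phase (above the reactant as the data set optimised it on its own); a central transition state.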